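`C[C@@H:7]1[CH:9]=[C:4](C(F)(F)F)[CH2:8][S:5]1(=O)=O>>C/[CH:7]=[CH:9]/[C:4](C(F)(F)F)=[CH2:8].O=[S:5]=O`

`CC(=O)OC[C:4]1=[CH:9][C@H:7](C)[S:5](=O)(=O)[CH2:8]1>>CC(=O)OC[C:4](/[CH:9]=[CH:7]/C)=[CH2:8].O=[S:5]=O`

One class holds both reactions shown: taken from left to right as drawn, either one is a cheletropic loss of sulfur dioxide from a 3-sulfolene to a diene.

One group differs between the two drawings: C4 carries a trifluoromethyl group in the trifluoromethyl member and an acetoxymethyl group in the acetoxymethyl member. The atom labels apply to both members. Left-hand side: one molecule, a five-membered ring of four carbons and one sulfur. In that ring, S5 carries two oxygens and is bonded to C7 and C8, C7 carries a methyl group, and the double bond is C9-C4. Right-hand side: two molecules, an open-chain diene and sulfur dioxide, the latter made up of S5 and its two oxygens. Two bonds are lost: C7-S5 and C8-S5. The ring is open on the right-hand side, and S5 has no bond to carbon there. The other changes lie between atoms that are neighbours on both sides: C7-C9 rises to a double bond, C4-C8 rises to a double bond, and C9-C4 drops to a single bond. The diene chain reads C7, C9, C4, C8, with a double bond at each end. The changed group sits on C4 on both sides, directly on an atom whose bonds change. C4 has no bond to S5 and stands next to C8, one of the two carbons that lose their bond to S5. In the diene, C4 is an inner carbon of the chain. In the acetoxymethyl group, the methylene carbon is the atom bonded to C4.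

The four reaction energies are computed at B3LYP-D3(BJ)/def2-SVP for the gas phase; both reaction energies are defined alike: the difference between the separate, relaxed molecules of the two sides, with the left-hand side subtracted; reaction energies are ranked with their signs, the more negative being the lower, and not ranked at 1.0 kcal/mol or less apart; structures are not part of the comparison: reactants and products are those of B3LYP-D3(BJ)/def2-SVP, and so are the harmonic frequencies; free energy is meant at 298.15 K, with each molecule as an ideal gas at 1 atm; where one molecule becomes two, vibration is traded for the free motion of a further molecule, and the entropy so gained puts the reaction energy in free energy below the electronic one.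

The reaction energies in electronic energy are 7.5 kcal/mol (the trifluoromethyl member) and 8.8 kcal/mol (the acetoxymethyl member); the trifluoromethyl member's reaction energy is the lower of the two, by 1.3 kcal/mol.

For the reaction energy in free energy the calculation returns -8.9 kcal/mol for the trifluoromethyl member and -7.4 kcal/mol for the acetoxymethyl member, so that the trifluoromethyl member lies 1.5 kcal/mol lower.

The acetoxymethyl member's reaction energy less the trifluoromethyl member's equals the energy of an exchange on paper, in which the acetoxymethyl member's reaction runs forwards and the trifluoromethyl member's backwards.

The step from electronic energy to free energy changes the reaction energy of the trifluoromethyl member by -16.4 kcal/mol and that of the acetoxymethyl member by -16.2 kcal/mol; that takes the difference from +1.3 kcal/mol to +1.5 kcal/mol: a change of 0.2 kcal/mol.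

From 285 reactions of this class 365 pairs were formed and counted: the median shift of a reaction energy is 16.4 kcal/mol in size, the median change of a difference 0.4 kcal/mol; eight in ten differences change by 0.8 kcal/mol or less; a lower member is named in electronic energy in 269 pairs; in free energy that member stays lower in 248, gives way in none, and the call is too close in 21; that count includes this pair.

For a pair of the class that was not counted, the difference in free energy can be put equal to the one in electronic energy, a rule that is off by 0.8 kcal/mol or less eight times out of ten; the ranking is kept in 248 of 269 ranked pairs; for a single reaction energy the median shift is 16.4 kcal/mol, two times the difference's 0.4 kcal/mol or more; the accuracy of the harmonic treatment is not what these counts test.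

Carried over unchanged, this pair's difference would be off by 0.2 kcal/mol, within the 0.8 kcal/mol allowed; the ranking is the same both times: the trifluoromethyl member lies lower in electronic energy and in free energy.

How often such an estimate holds was counted on some computed cases of the class; for further cases it may hold less often.

B3LYP-D3(BJ)/def2-SVP puts the electronic reaction energies too low: on the same geometries ωB97M-V/def2-TZVP gives +16.4 kcal/mol for the trifluoromethyl member and +17.7 kcal/mol for the acetoxymethyl member.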